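Look at the groups around the reacting atoms in this drawing: `C[C:2](=[O:7])[N:8](c1ccc(C#N)cc1)[SiH3:6]>>C/[C:2]([O:7][SiH3:6])=[N:8]\c1ccc(C#N)cc1`. What sits on C2? On the left, C2 carries a methyl group, a double bond to O7 and a single bond to N8, and that makes the left-hand molecule an amide. What sits on N8? You count three neighbours: C2, the silyl group at Si6, and a phenyl ring. That ring bears a cyano group para to N8. And Si6? It carries three hydrogens, and N8 is its one other neighbour. O7 has C2 as its sole neighbour on this side of the arrow.

The step drawn here, read from left to right, is a 1,3-shift of a silyl group from nitrogen to oxygen.

Now take the step bond by bond. What must change between the two drawings? Start at silicon. Si6-O7 forms, and this is the new bond, giving O7 a second neighbour. Si6-N8 breaks, and N8 is left with C2 and the phenyl ring as its neighbours. What happens between C2 and its two heteroatoms? C2-O7 drops to a single bond. N8-C2 rises to a double bond. So you have one bond that forms, one that breaks, and two that change their order, all four of them among the atoms Si6, O7, C2 and N8.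

What stays where it was? The methyl group stays on C2, the phenyl ring stays on N8, and the cyano group stays on that ring, para to N8. The silyl group keeps its three hydrogens. Now read the right-hand structure the same way. C2 carries the methyl group, a single bond to O7 and a double bond to N8. O7 links C2 to Si6. N8 carries the phenyl ring and has C2 as its one other neighbour. Which atom holds the silyl group at each end of the arrow? N8 on the left, O7 on the right.

Counted from the minimum at the reactant end of the path, the energies are electronic, at B3LYP-D3(BJ)/def2-SVP in the gas phase; how far a bond has come is measured by the share made of its change in Wiberg bond order from end to end of the path. The barrier comes to 11.6 kcal/mol, the reaction energy to +1.1 kcal/mol. At the saddle point Si6-O7 measures 1.94 Å (bond order 0.44) and Si6-N8 measures 2.04 Å (bond order 0.45). There the two forming and breaking bonds have come 52% of their way on the mean; in its class, 120 steps computed alike, the median is 51% and eight of ten lie between 48% and 55%: this step lies inside that span. Halved at the median of their reaction energies, +4.6 kcal/mol, these steps show a median of 49% at the saddle points of the less uphill half and of 52% in the other half: 3 points apart, the less uphill half the less far along, but step by step the tie is weak (a correlation of +0.49 between reaction energy and progress; under +0.50): in this class the two halves do not part clearly; this step is of the less uphill half. The 159 classes computed alike, cut in three by their median reaction energies: in the most downhill third (-108.0 kcal/mol to -34.6 kcal/mol) the classes' saddle points lie at a median of 26%, in the middle third at 39%, in the third at the uphill end (-9.5 kcal/mol to +38.3 kcal/mol) at 51%; this step's class, at +4.6 kcal/mol, is of the last third; for related steps textbooks know this direction, the more downhill the earlier the saddle point, as the Hammond postulate. In this step's class the bonds have come within 4 points of the class's median in eight of ten or more of the steps: so much to allow for on a next step of the class.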